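Look at what sits on the reacting atoms. In `CO[c:3]1o[cH:9][cH:4][cH:5]1`, C3 and C9 are the two ring carbons beside the ring oxygen: C3 bears a methoxy group and C9 bears a hydrogen. Its partner `c1coc(C[CH:2]=[O:7])c1` brings the aldehyde carbon C2 and its oxygen O7, with a methylene carbon on C2 and a 2-furyl ring on that methylene. You can draw the whole step as `CO[c:3]1o[cH:9][cH:4][cH:5]1.c1coc(C[CH:2]=[O:7])c1>>CO[C@@:3]12O[C@@H:9]([CH:4]=[CH:5]1)[C@@H:2](Cc1ccco1)[O:7]2`. C9-C2 forms, C3-O7 forms, C2-O7 drops to a single bond and C4-C5 rises to a double bond.

What has been changed? The 2-furyl ring gives way to a 3-fluorophenyl ring in `[O:7]=[CH:2]Cc1cccc(F)c1`. That ring stands on the methylene carbon, one saturated carbon away from C2. It gains no bond itself.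

What would you expect from the drawing alone? The forecaster reasoned that so remote a ring could act on C2 only weakly. The forecaster judged that the fluorinated ring should favour bond formation at C2 slightly. The forecaster thought that the furyl oxygen might interact weakly with charge at C3. The forecaster concluded that these opposing effects should largely cancel. The forecaster expected the two barriers to lie close together, with the 3-fluorophenyl member marginally lower if anything.

Energies are given in electronic energy at ωB97M-V/def2-TZVP//B3LYP-D3(BJ)/def2-SVP in the gas phase and a barrier is counted from the separated molecules, unless something else is named. The blind forecast that the two barriers would come out about the same does not hold: the barrier in electronic energy above the separated molecules at ωB97M-V/def2-TZVP//B3LYP-D3(BJ)/def2-SVP in the gas phase for the 2-furyl member, 12.0 kcal/mol, is lower than that for the 3-fluorophenyl member, 13.3 kcal/mol. On the gap: the blind forecast of 0.5 kcal/mol for the gap between the two barriers in electronic energy above the separated molecules at ωB97M-V/def2-TZVP//B3LYP-D3(BJ)/def2-SVP in the gas phase came out 0.8 kcal/mol too small. So what does the new ring do to the barrier? The barrier in electronic energy above the separated molecules at ωB97M-V/def2-TZVP//B3LYP-D3(BJ)/def2-SVP in the gas phase of the 3-fluorophenyl member lies 1.3 kcal/mol above that of the 2-furyl member.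

Now open each transition state. At each one the reacting atoms form a ring of six atoms, endo. C2 is the reacting atom next to the methylene carbon that bears the changed ring. Its new bond is C9-C2, and the other new bond is C3-O7. The bond orders are of Wiberg's kind, in the IAO basis and the charges are IAO charges, at B3LYP-D3(BJ)/def2-SVP. How do these two bonds compare? C9-C2 is further along than C3-O7 at the transition state of the 2-furyl member, and C9-C2 is further along than C3-O7 at the transition state of the 3-fluorophenyl member.

Where on the path do the two saddle points stand? The transition state is central in both members. And the charges and the evenness of bonding? The two members are about the same in the mean share of their change in bond order that the two forming bonds have made, the charge on C9, the charge on C3, the charge on C2, the charge on O7 and the synchronicity, all at the transition state.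

Where does the step end? You arrive at `CO[C@]12C=C[C@H](O1)[C@@H](Cc1ccco1)O2` in the 2-furyl member and at `CO[C@]12C=C[C@H](O1)[C@@H](Cc1cccc(F)c1)O2` in the 3-fluorophenyl member. The reaction energy in electronic energy between the separate, relaxed molecules of the two sides at ωB97M-V/def2-TZVP//B3LYP-D3(BJ)/def2-SVP in the gas phase for the 3-fluorophenyl member, -7.3 kcal/mol, is higher than that for the 2-furyl member, -8.5 kcal/mol.

What about the barriers at the level of the geometries? The barrier in electronic energy above the separated molecules at B3LYP-D3(BJ)/def2-SVP in the gas phase for the 2-furyl member, 9.9 kcal/mol, and that for the 3-fluorophenyl member, 9.6 kcal/mol, are about the same.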